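The first thought on seeing the structures would concern how many molecules stand on each side of the arrow. The reaction as drawn is `CNC[C:4](=O)[O:9][CH3:7]>>CNC[CH:4]=O.[O:9]=[CH2:7]`: one molecule on the left and two on the right. In `CNC[C:4](=O)[O:9][CH3:7]` the oxygen O9 bridges the carbonyl carbon C4 and the methyl carbon C7, and C7 bears three hydrogens, one of them H7. A methylamino nitrogen is joined to the methylene carbon next to C4. Read against each other, the two sides show H7 passing from C7 to C4: C4-H7 forms, C7-H7 breaks and C4-O9 breaks in the same step, and O9-C7 rises to a double bond. The reacting atoms C4, O9, C7 and H7 form a ring of four atoms at the transition state.

The forecaster reasoned that this four-center hydrogen transfer would be electronically unfavorable. The forecaster reasoned that H7 would have to pass between two carbons held close by the ester framework. The forecaster judged the orbital alignment poor for such a shift. The forecaster argued that the substituents would do little to help. The amino group was thought to be too remote for conjugation with the reacting bonds, and it was thought to offer only minor support to the aldehyde developing at C4. The hydrogens on C7 were expected to give the new double bond no extra support. The forecaster reasoned that the stabilisation of the ester group would be lost with C4-O9 and would add to the cost. A barrier in the range of thermally demanding four-center decompositions was expected. The forecaster pictured C4-O9 as lengthened at the transition state and C7-H7 as stretched, with C4-H7 partly formed. The forecaster judged the transition state central because both breaking bonds should stand about midway between their end values.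

Now the energy. The level is M06-2X/def2-TZVP//B3LYP-D3(BJ)/def2-SVP in the gas phase and the energies are given in electronic energy, unless something else is named; a barrier is counted from the minimum at the reactant end of the path. The climb from the ester comes out as an 82.5 kcal/mol barrier in electronic energy above the minimum at the reactant end of the path at M06-2X/def2-TZVP//B3LYP-D3(BJ)/def2-SVP in the gas phase. The blind forecast of 76.0 kcal/mol for the barrier in electronic energy above the minimum at the reactant end of the path at M06-2X/def2-TZVP//B3LYP-D3(BJ)/def2-SVP in the gas phase was 6.5 kcal/mol too low. The step as a whole carries a reaction energy of 36.5 kcal/mol in electronic energy between the minima at the two ends of the path at M06-2X/def2-TZVP//B3LYP-D3(BJ)/def2-SVP in the gas phase.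

The geometry comes next. The path takes C7-H7 from a C7-H7 distance of 1.10 Å at the reactant end of the path to a C7-H7 distance of 1.40 Å at the transition state. The forecast of 1.35 Å for C7-H7 was 0.05 Å too short, which counts as a hit. The other breaking bond, C4-O9, goes from a C4-O9 distance of 1.34 Å at the reactant end of the path to a C4-O9 distance of 1.91 Å at the transition state. The forecast of 1.95 Å for C4-O9 was 0.04 Å too long, which counts as a hit. On the receiving side, the calculation has a C4-H7 distance of 1.39 Å and then a C4-H7 distance of 1.12 Å at the product end of the path. C4-H7 at the transition state, 1.39 Å, and C7-H7, 1.40 Å, are about the same. The optimised saddle point has a single imaginary frequency of 1124i cm-1. Of the stretching of the three forming and breaking bonds in the imaginary mode, C7-H7 makes up 52%, and of the stretching of the three forming and breaking bonds in the imaginary mode, C4-H7 makes up 45%. The remaining bond enters too: of the stretching of the three forming and breaking bonds in the imaginary mode, C4-O9 makes up 4%.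

What remains is the electronic look of the saddle point. By bond order is meant the Wiberg bond order in the IAO basis, by charge the IAO charge, at B3LYP-D3(BJ)/def2-SVP. The three bonds to H7 and O9 stand with a bond order of 0.42 for C4-H7 at the transition state, a bond order of 0.42 for C7-H7 and a bond order of 0.36 for C4-O9. The bond between O9 and C7 has a bond order of 1.29 for O9-C7. The bond order of C7-H7 at the transition state, 0.42, is larger than that of C4-O9, 0.36. On the atoms themselves, H7 has a charge of 0.14 e on H7 at the reactant end of the path beside a charge of 0.05 e on H7 at the transition state. C7 has a charge of -0.18 e on C7 at the reactant end of the path beside a charge of 0.03 e on C7 at the transition state. O9 has a charge of -0.34 e on O9 at the reactant end of the path beside a charge of -0.52 e on O9 at the transition state. C4 has a charge of 0.49 e on C4 at the reactant end of the path beside a charge of 0.39 e on C4 at the transition state.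

How far have the bonds come? C4-H7 stands at 47% of its change in bond order, and C7-H7 stands at 56% of its change in bond order. C4-O9 stands at 69% of its change in bond order, and the three forming and breaking bonds have made 57% of their change in bond order on average. The step shows a synchronicity of 0.90 at the transition state. At the transition state, C4-H7 is less advanced than C4-O9. Along the path C4-H7 lags behind C4-O9, and the path runs in one stage. The blind forecast that the transition state would be central holds: the transition state is central.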